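What happens when `C[S:4]C.COC[CH2:3][Br:8]>>COC[CH2:3][S+:4](C)C.[Br-:8]` goes from left to right: how high is the barrier, how long are the two changing bonds at the transition state, and what does that transition state look like?

From the structures alone, the forecaster reasoned that S4 should attack C3 along the line opposite Br8. The step drawn here, read from left to right, is a bimolecular alkylation of a sulfide by an alkyl halide to a sulfonium salt. Partner A is `C[S:4]C`, which bears S4, and partner B is `COC[CH2:3][Br:8]`, which bears C3 and Br8.

The forecaster reasoned that the step would create charge from neutral partners. It thought of the bromine as departing as an anion. It expected the polar medium to stabilise the transition state. The forecaster judged C3 a primary carbon open to attack. The methoxy group one carbon away from C3 was thought to raise the barrier slightly by its inductive pull. The forecaster judged the sulfur a moderately good nucleophile toward carbon and bromide a good leaving group. From these points the forecaster inferred a value for the barrier. For the geometry the forecaster expected both partial bonds to stretch to nearly equal lengths. It reasoned that the polar medium should make the step roughly synchronous. The forecaster concluded that the transition state should be central.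

The answer now goes to the calculation, and the barrier is the first question. Barriers are counted from the complex of the two partners; unless something else is named they are given in electronic energy, in a conductor-like polarizable continuum model of acetonitrile, at ωB97M-V/def2-TZVP//B3LYP-D3(BJ)/ma-def2-SVP (with p functions on hydrogen); the geometries were optimised in that medium too. Keeping the structures of the saddle point and of the minima on both sides as B3LYP-D3(BJ)/ma-def2-SVP (with p functions on hydrogen) gave them, the barrier in electronic energy above the complex of the two partners in a conductor-like polarizable continuum model of acetonitrile is 15.9 kcal/mol at B3LYP-D3(BJ)/ma-def2-SVP (with p functions on hydrogen), 15.7 kcal/mol at B3LYP-D3(BJ)/def2-TZVP, 18.4 kcal/mol at PBE0-D3(BJ)/def2-TZVP, 22.5 kcal/mol at ωB97X-D/def2-TZVP and 21.6 kcal/mol at ωB97M-V/def2-TZVP. The blind forecast of 22.0 kcal/mol for the barrier in electronic energy above the complex of the two partners at ωB97M-V/def2-TZVP//B3LYP-D3(BJ)/ma-def2-SVP (with p functions on hydrogen) in a conductor-like polarizable continuum model of acetonitrile came out 0.4 kcal/mol too high, which counts as a hit.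

Across the whole step the calculation arrives at a reaction energy of -11.0 kcal/mol in electronic energy between the minima at the two ends of the path at ωB97M-V/def2-TZVP//B3LYP-D3(BJ)/ma-def2-SVP (with p functions on hydrogen) in a conductor-like polarizable continuum model of acetonitrile. Along the path the bonds change in one stage.

Distortion is the next question, and the electronic distortion energy of partner A at B3LYP-D3(BJ)/ma-def2-SVP (with p functions on hydrogen) in a conductor-like polarizable continuum model of acetonitrile, 0.1 kcal/mol, is smaller than that of partner B, 23.0 kcal/mol. Against this stands an electronic interaction energy of -10.6 kcal/mol between the two distorted partners at the transition state at B3LYP-D3(BJ)/ma-def2-SVP (with p functions on hydrogen) in a conductor-like polarizable continuum model of acetonitrile.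

The geometry of the saddle point comes next, with two lengths to settle, one for each bond that changes. The three reacting atoms make an angle S4-C3-Br8 of 161° at the transition state. C3-Br8 breaks in this step. The optimised structures give C3-Br8 at 1.99 Å at the reactant end of the path and C3-Br8 at 2.53 Å at the transition state. The forecast of 2.45 Å for C3-Br8 came out 0.08 Å too short, which counts as a hit.

The other bond on the list is S4-C3, which forms in the same step. The new bond finishes with S4-C3 at 1.83 Å at the product end of the path, and the saddle point has S4-C3 at 2.52 Å at the transition state. The forecast of 2.45 Å for S4-C3 came out 0.07 Å too short, which counts as a hit.

From lengths the answer goes to electrons. Charges are IAO charges and bond orders are Wiberg bond orders in the IAO basis, at B3LYP-D3(BJ)/ma-def2-SVP (with p functions on hydrogen). The sulfur carries 0.04 e on S4 at the reactant end of the path and then 0.27 e on S4 at the transition state. The bromine carries -0.14 e on Br8 at the reactant end of the path and then -0.63 e on Br8 at the transition state. Counted by molecule, partner A has given up 0.30 e of charge at the transition state, and partner B has taken up 0.30 e of charge at the transition state.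

The last question is the look of the transition state. The saddle point has a bond order of 0.37 for S4-C3 at the transition state and a bond order of 0.46 for C3-Br8. S4-C3 stands at 38% of its change in bond order, and C3-Br8 stands at 53% of its change in bond order. On average the two forming and breaking bonds stand at 46% of their change in bond order, with a synchronicity of 0.84 at the transition state. The blind forecast that the transition state would be central holds: this is a central transition state.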